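`O=[c:6]1[o:8][n:1][c:9](-[c:4]2ccc(C3OCCO3)s2)[o:5]1`

A thiophene ring sits on C9 through its carbon C4, and a second ring with two oxygen atoms stands on the other carbon next to the sulfur of that thiophene. C6 bears a doubly bonded oxygen and lies between O5 and O8, while N1 is joined to O8 and to C9. The reaction as drawn is `O=[c:6]1[o:8][n:1][c:9](-[c:4]2ccc(C3OCCO3)s2)[o:5]1>>O=[C:6]=[O:8].c1c[c:4]([N:1]=[C:9]=[O:5])sc1C1OCCO1`.

The reactant holds a five-membered ring. Of the bonds that change, C4-N1 forms, and C4-C9, N1-O8 and C6-O5 break. So C4 moves from C9 to N1. The step drawn here, read from left to right, is a loss of carbon dioxide from a dioxazolone to an isocyanate (the Lossen type).

What should the structures lead one to anticipate? The forecaster reasoned that N1-O8 and C6-O5 would have to break to release carbon dioxide, and that this would be the expensive part. The shift of C4 should add little to the barrier. The transition state should come early, with N1-O8 and C6-O5 stretched and C4-C9 nearly intact. The forecaster pictured a path in two stages: carbon dioxide would leave first, and the shift of C4 would complete the change. It reasoned that C4-N1 would begin as a bridge before C4-C9 was gone, so the forming bond should change ahead of the breaking one.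

What does the calculation say? The energies need their convention. Unless something else is named, an energy here is an electronic energy at B3LYP-D3(BJ)/def2-SVP in the gas phase and a barrier is counted from the minimum at the reactant end of the path. For the bonds, by bond order is meant the Wiberg bond order in the IAO basis, by charge the IAO charge.

Take the four bonds C4-N1, C4-C9, N1-O8 and C6-O5 along the path. In the calculation, the point at 2% of the stretch of the path in which the bonds change has an electronic energy at B3LYP-D3(BJ)/def2-SVP in the gas phase of 10.8 kcal/mol above the minimum at the reactant end of the path, with 2.37 Å for C4-N1 (bond order 0.02), 1.48 Å for C4-C9 (1.02), 1.47 Å for N1-O8 (0.94), 1.51 Å for C6-O5 (0.84).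

Where does the transition state lie? The transition state comes at 32% of the stretch of the path in which the bonds change. The blind forecast that the transition state would be early does not hold: at the transition state the four forming and breaking bonds stand, on average, at 44% of their change in bond order; under 40% counts as early and over 60% as late, so it is central; the per cent of the stretch measures something else, the place on the way.

How high is it? The climb comes to a barrier of 43.4 kcal/mol at ωB97M-V/def2-TZVP//B3LYP-D3(BJ)/def2-SVP in the gas phase, in electronic energy, above the minimum at the reactant end of the path, beside a barrier of 39.9 kcal/mol at B3LYP-D3(BJ)/def2-SVP in the gas phase, in electronic energy, above the minimum at the reactant end of the path. The blind forecast of 32.0 kcal/mol for the barrier in electronic energy above the minimum at the reactant end of the path at B3LYP-D3(BJ)/def2-SVP in the gas phase came out 7.9 kcal/mol too low.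

Do the bonds change together or one after the other? Along the path C6-O5 changes before C4-N1, and along the path C4-C9 lags behind N1-O8. C6-O5 reaches half of its change at 19% of the stretch of the path in which the bonds change, and C4-N1 reaches half of its change at 55% of that stretch. On the number of stages, the blind forecast that the path would run in two stages does not hold: along the path the bonds change in one stage. For the two bonds at C4, the forecast that C4-N1 would change before C4-C9 along the path has the numbers leaning in its favour: the bond orders at the later point given below put C4-N1 ahead, though not by enough on every measure for a firm call.

Attention now goes to C4 and its neighbours N1 and C9. The point at 74% of the stretch of the path in which the bonds change has an electronic energy at B3LYP-D3(BJ)/def2-SVP in the gas phase of 6.4 kcal/mol above the minimum at the reactant end of the path, with 1.52 Å for C4-N1 (bond order 0.83), 1.73 Å for C4-C9 (0.36), 2.58 Å for N1-O8 (0.00), 2.47 Å for C6-O5 (0.02).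

At 74% of that stretch the path is not yet at its end: the energy there lies 49.3 kcal/mol above the minimum at the product end of the path. The step has a -42.9 kcal/mol reaction energy at B3LYP-D3(BJ)/def2-SVP in the gas phase, in electronic energy, between the minima at the two ends of the path.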